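A: The step as drawn is `COC(=O)O[C:1](=[CH2:2])[CH2:5][O:7][C:3](C(F)(F)F)=[NH:8]>>COC(=O)O[C:1]([CH2:2][NH:8][C:3](C(F)(F)F)=[O:7])=[CH2:5]`. C1 carries an oxygen of the methyl carbonate group and a double bond to the methylene C2. C5, the second methylene on C1, is bonded to O7. O7 sits on C3, and C3 carries the trifluoromethyl group and the imine nitrogen N8.

B: Which bonds have to change?

A: N8-C2 forms and O7-C5 breaks. C1-C2 drops to a single bond and C1-C5 rises to a double bond. N8-C3 drops to a single bond and C3-O7 rises to a double bond. The atoms C2, C1, C5, O7, C3 and N8 form the reacting ring of six.

A: As drawn, from left to right, this step is a [3,3]-sigmatropic rearrangement of an allylic imidate to an amide (the Overman type).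

B: What would one expect from the structures alone?

A: The forecaster reasoned that the trifluoromethyl group on C3 would make N8 a reluctant nucleophile. It reasoned that the oxygen on C1 would give little stabilization to a cationic allyl piece. It expected both effects to push the barrier upward. The forecaster judged the allylic bond O7-C5 to be weak, and it expected O7-C5 to change before N8-C2. It expected a central transition state. It expected a path in one stage with one transition state and no intermediate.

B: On what footing do the numbers stand?

A: Here the level is B3LYP-D3(BJ)/def2-SVP in the gas phase, energies are told in electronic energy and a barrier is measured from the minimum at the reactant end of the path, save where something else is named. Bond orders are Wiberg bond orders in the IAO basis.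

B: Where does the transition state lie?

A: The transition state is reached at 42% of the stretch of the path in which the bonds change. For N8-C2 and O7-C5, at 42% of the stretch of the path in which the bonds change, the electronic energy at B3LYP-D3(BJ)/def2-SVP in the gas phase is 31.9 kcal/mol above the minimum at the reactant end of the path, with N8-C2 at 2.12 Å (bond order 0.34), O7-C5 at 1.89 Å (0.45).

B: Is that transition state early, central or late?

A: The blind forecast that the transition state would be central holds: at the transition state the two forming and breaking bonds stand, on average, at 42% of their change in bond order; under 40% counts as early and over 60% as late, so it is central; the per cent of the stretch measures something else, the place on the way.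

B: How high is the barrier?

A: The calculation gives a 37.0 kcal/mol barrier in electronic energy above the minimum at the reactant end of the path at ωB97M-V/def2-TZVP//B3LYP-D3(BJ)/def2-SVP in the gas phase. Beside it stands a 31.9 kcal/mol barrier in electronic energy above the minimum at the reactant end of the path at B3LYP-D3(BJ)/def2-SVP in the gas phase. The blind forecast of 31.0 kcal/mol for the barrier in electronic energy above the minimum at the reactant end of the path at B3LYP-D3(BJ)/def2-SVP in the gas phase proved 0.9 kcal/mol too low, which counts as a hit.

B: Do the two bonds change together or one after the other?

A: The blind forecast that O7-C5 would change before N8-C2 along the path has the numbers leaning in its favor: they put O7-C5 ahead at the transition state, though not by enough on every measure for a firm call.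

B: Does the path run in one stage or in several?

A: The forecast that the path would run in one stage holds: the path runs in one stage.

B: Further along, where do N8-C2 and O7-C5 stand?

A: At 99% of the stretch of the path in which the bonds change, the electronic energy at B3LYP-D3(BJ)/def2-SVP in the gas phase is 0.6 kcal/mol above the minimum at the reactant end of the path, with N8-C2 at 1.52 Å (bond order 0.93), O7-C5 at 2.38 Å (0.04). From the point at 99% of that stretch the energy has 19.7 kcal/mol yet to fall to the minimum at the product end of the path. The step has a reaction energy of -19.1 kcal/mol in electronic energy between the minima at the two ends of the path at B3LYP-D3(BJ)/def2-SVP in the gas phase.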